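I start with what is drawn. One partner is `N#C[C:8]#[N+:1][O-:3]`, with a cyano group on C8. C8 is tied to N1, and N1 is tied to O3. The other partner is a six-membered ring with a ketone, either `CO[C:5]1=[CH:7]CCCC1=O` or `C[C:5]1=[CH:7]CCCC1=O`. Its double bond runs from C5 to C7. C7 bears one hydrogen. C5 stands next to the ketone carbon and bears the group that varies: methoxy in one member, methyl in the other. Two bonds form, C8-C5 and O3-C7. The reacting atoms make a ring of five atoms: C8, N1, O3, C7 and C5. So the changed group sits directly on an atom that gains a bond. I commit to that and move on.

Now the blind forecast. The forecaster reasoned that the cyano group would make the dipole strongly electron-poor. It reasoned that the filled orbital of the double bond would feed the empty orbital of the dipole. It expected anything that lifts that filled orbital to lower the barrier. The forecaster thought a methoxy lone pair would donate into the double bond much more strongly than a methyl group. The forecaster mistook the methoxy alkene for a push-pull one (it is captodative, with donor and acceptor both on C5), and so thought that ground-state stabilisation would eat into that advantage. It expected the methoxy member to have the lower barrier by a definite gap.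

Barriers are counted from the separated molecules; unless something else is named they are given in electronic energy, in the gas phase, at ωB97M-V/def2-TZVP//B3LYP-D3(BJ)/def2-SVP. On the direction of the change, the blind forecast that the methoxy member would have the lower barrier does not hold: the barrier in electronic energy above the separated molecules at ωB97M-V/def2-TZVP//B3LYP-D3(BJ)/def2-SVP in the gas phase for the methyl member, 12.7 kcal/mol, is lower than that for the methoxy member, 15.2 kcal/mol. The blind forecast of 1.5 kcal/mol for the gap by which the methoxy member would lie below the other, both barriers taken in electronic energy above the separated molecules at ωB97M-V/def2-TZVP//B3LYP-D3(BJ)/def2-SVP in the gas phase, came out 4.0 kcal/mol too large. Stepping from methyl to methoxy in the calculation, the barrier in electronic energy above the separated molecules at ωB97M-V/def2-TZVP//B3LYP-D3(BJ)/def2-SVP in the gas phase of the methoxy member lies 2.5 kcal/mol above that of the methyl member.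

Now each transition state, one bond at a time. The charges are IAO charges and the bond orders are of Wiberg's kind, in the IAO basis, at B3LYP-D3(BJ)/def2-SVP. C5 carries the change. I take C8-C5 now. C8-C5 at the transition state of the methoxy member, 2.35 Å, is longer than that bond at the transition state of the methyl member, 2.26 Å. Next comes the bond at the other end of the ring, O3-C7. O3-C7 at the transition state of the methoxy member, 2.21 Å, is shorter than that bond at the transition state of the methyl member, 2.30 Å. How evenly do the two bonds move in the methoxy member? At the transition state of the methoxy member, O3-C7 and C8-C5 are about equally far along. And where on the path do the two saddle points sit? The transition state is early in both members.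

Charges next, and I begin on the atom that bears the group. The charge on C5 at the transition state of the methyl member, -0.05 e, is more negative than that at the transition state of the methoxy member, 0.14 e. I cross to C8, the atom bonding to it. The charge on C8 at the transition state of the methyl member, -0.01 e, is more positive than that at the transition state of the methoxy member, -0.05 e. Then the oxygen end of the dipole. The charge on O3 at the transition state of the methyl member, -0.27 e, and that at the transition state of the methoxy member, -0.26 e, are about the same.

Where does the step end? The reaction energy in electronic energy between the separate, relaxed molecules of the two sides at ωB97M-V/def2-TZVP//B3LYP-D3(BJ)/def2-SVP in the gas phase for the methyl member, -47.6 kcal/mol, is lower than that for the methoxy member, -45.3 kcal/mol. Back to the barriers for a moment: the barrier in electronic energy above the separated molecules at B3LYP-D3(BJ)/def2-SVP in the gas phase for the methyl member, 9.4 kcal/mol, and that for the methoxy member, 10.3 kcal/mol, are about the same.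

How does the O3-C7 distance at the transition state go with the barrier in this pair?

In this pair the lower barrier in electronic energy above the separated molecules at ωB97M-V/def2-TZVP//B3LYP-D3(BJ)/def2-SVP in the gas phase goes with the longer O3-C7 distance at the transition state.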